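`C/[N+:8]([CH2-:4])=[CH:7]\C#N.O=[N+]([O-])[CH:6]=[CH2:5]`

Let us begin with the bonds. Two new bonds have to be made: C7-C5 forms and C4-C6 forms. Nothing is broken outright. The whole change, with labels on the reacting atoms, is `C/[N+:8]([CH2-:4])=[CH:7]\C#N.O=[N+]([O-])[CH:6]=[CH2:5]>>C[N:8]1[CH2:4][C@H:6]([N+](=O)[O-])[CH2:5][C@@H:7]1C#N`.

Look at the two reactants as drawn. The one is `C/[N+:8]([CH2-:4])=[CH:7]\C#N`. Its nitrogen N8 carries a formal positive charge and a methyl group, and it stands between two carbons: C4, a methylene end with a formal negative charge, and C7, which bears the cyano group. The other is `O=[N+]([O-])[CH:6]=[CH2:5]`, an alkene in which C6 bears the nitro group and C5 is the plain methylene end. What does the product look like? It is `C[N:8]1[CH2:4][C@H:6]([N+](=O)[O-])[CH2:5][C@@H:7]1C#N`, a ring of five atoms in which the formal charges on the nitrogen and its neighbour are gone. You can read the pairing off the labels: the carbon with the cyano group is joined to the methylene end of the alkene, and the methylene end next to nitrogen is joined to the carbon with the nitro group. In the drawn structures C5-C6 drops to a single bond, and so does C7-N8. The transition state that was located has the endo shape.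

Now the open questions. Where on the path does the transition state lie? How high is it? And where do the two new bonds stand at the top and near the end of the path?

Two conventions before you meet any number. On the bonds, bond orders are Wiberg bond orders in the IAO basis and charges are IAO charges. On the energies, what follows is electronic energy at B3LYP-D3(BJ)/def2-SVP in the gas phase wherever nothing else is named, with each barrier counted from the complex of the two partners.

Start with the place of the saddle point. The calculation finds that the transition state comes at 20% of the stretch of the path in which the bonds change. Judged by how far the bond changes have come, the transition state is early. What is there to look at in the molecule at that place? Look at the two gaps that have to close, and at the energy: at 20% of the stretch of the path in which the bonds change the electronic energy at B3LYP-D3(BJ)/def2-SVP in the gas phase is 0.7 kcal/mol above the complex of the two partners, with C7-C5 at 2.34 Å (bond order 0.29), C4-C6 at 2.56 Å (0.18).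

How high is the top, then? The climb comes out as a barrier of 0.7 kcal/mol in electronic energy above the complex of the two partners at B3LYP-D3(BJ)/def2-SVP in the gas phase. On the same geometries, a second calculation yields a barrier of 1.2 kcal/mol in electronic energy above the complex of the two partners at ωB97M-V/def2-TZVP//B3LYP-D3(BJ)/def2-SVP in the gas phase.

Does the path beyond the top show a pause, a second act? As for its shape, along the path the bonds change in one stage. You can also ask of each new bond where it reaches its midpoint. For the one, C7-C5 is half changed at 42% of the stretch of the path in which the bonds change. For the other, C4-C6 is half changed at 58% of that stretch.

Now walk on toward the product end and keep your eye on the same two distances, their bond orders, and the energy. Near the end of the stretch the ring stands like this: at 96% of the stretch of the path in which the bonds change the electronic energy at B3LYP-D3(BJ)/def2-SVP in the gas phase is 37.1 kcal/mol below the complex of the two partners, with C7-C5 at 1.62 Å (bond order 0.92), C4-C6 at 1.73 Å (0.86).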